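What could the forecaster see, and what was hidden from it? It saw the two reactants, `CON(C)[CH:9]=[O:8]` and `O=[CH2:4]`, the single product `CON(C)[CH2:9][O:8][CH:4]=O`, and the changes among the bonds. It saw no energy, no length and no bond order. The drawn structures show this much to anyone. C9-H4 forms and C4-O8 forms. C4-H4 breaks. C9-O8 drops to a single bond. The four reacting atoms, C4, H4, C9 and O8, make a ring of four at the saddle point.

What has to be known to guess a barrier from that alone? The forecaster reasoned that a ring of four reacting atoms would give poor overlap both for the hydrogen transfer and for the oxygen attack. It argued that no catalyst, acid or metal is at hand to polarise the carbonyl groups, so a costly step was expected. The forecaster held that the nitrogen lone pair should blunt C9 as an acceptor of H4, and it thought that the methoxy group on nitrogen would restore this only in part. In the forecaster's view the unsubstituted aldehyde should be a willing donor of H4, and its carbon C4 was thought to be open to O8.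

What of the geometry? The forecaster expected H4 to sit roughly in the middle between its two carbons, with C4-H4 stretched accordingly. It reasoned that the oxygen attack would be the less developed of the two events, so C4-O8 should still be long. The transition state as a whole was expected to be central.

Now the geometry that answers these questions. The calculation gives lengths of 1.51 Å for C9-H4 and 1.61 Å for C4-O8 and 1.37 Å for C4-H4 at the transition state. How much bonding do such lengths carry? A convention is needed for that: the charges are IAO charges and the bond orders are of Wiberg's kind, in the IAO basis, at B3LYP-D3(BJ)/def2-SVP on the data set's geometries. At the saddle point the calculation finds a C4-H4 bond order of 0.47 at the transition state and a C9-O8 bond order of 1.10. For the two new bonds, the bond order of C4-O8 at the transition state, 0.63, is larger than that of C9-H4, 0.35. On how much of its change each bond has made: C9-H4 has made 37% of its change in bond order at the transition state, C4-O8 has made 58% of its change in bond order, and C4-H4 has made 49% of its change in bond order. By this measure, the guess that the oxygen attack would be less developed than the hydrogen transfer does not hold. Over all three, the three forming and breaking bonds have made 48% of their change in bond order on average, and the calculation gives a synchronicity of 0.89 at the transition state. Where does the charge sit in the ring? The calculation puts -0.01 e on H4 at the transition state and -0.46 e on O8.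

How high is the saddle point? Before any energy its terms must be fixed: energies are given in electronic energy at B3LYP-D3/TZVP in the gas phase, unless something else is named, and a barrier is counted from the separate reactants, each as the data set optimised it on its own. The energies are the RGD1 data set's own, at B3LYP-D3/TZVP; the set assigned the saddle point to this reaction with a trained classifier and reports no path followed from it at a DFT level; bond orders and charges are ours, at B3LYP-D3(BJ)/def2-SVP on the data set's geometries. The calculation gives a barrier of 52.6 kcal/mol in electronic energy at B3LYP-D3/TZVP in the gas phase (above the separate reactants, each as the data set optimised it on its own). For the two sides it gives a reaction energy of -16.5 kcal/mol in electronic energy at B3LYP-D3/TZVP in the gas phase (between the molecules of the two sides, each as the data set optimised it on its own). For the way back it gives a reverse barrier of 69.1 kcal/mol in electronic energy at B3LYP-D3/TZVP in the gas phase (above the product as the data set optimised it on its own).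

That leaves the guesses, one at a time. On the height: the blind forecast of 38.0 kcal/mol for the barrier in electronic energy at B3LYP-D3/TZVP in the gas phase (above the separate reactants, each as the data set optimised it on its own) came out 14.6 kcal/mol too low. On the breaking bond to hydrogen: the blind forecast of 1.35 Å for C4-H4 at the transition state came out 0.02 Å too short, which counts as a hit. On the new carbon-oxygen bond: the forecast of 1.85 Å for C4-O8 came out 0.24 Å too long. On the place of the saddle point between the two sides: the blind forecast that the transition state would be central holds: the saddle point is central.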